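`CO[c:5]1o[cH:1][cH:4][cH:7]1.O=C[CH:3]=[CH2:2]`

Two new bonds have to be made, C5-C3 and C1-C2, and nothing has to be broken outright. The partners are `COc1ccco1` and `C=CC=O`, and with labels the step is `CO[c:5]1o[cH:1][cH:4][cH:7]1.O=C[CH:3]=[CH2:2]>>CO[C@@:5]12O[C@@H:1]([CH:4]=[CH:7]1)[CH2:2][C@H:3]2C=O`.

What happens to the bonds that are already there? In the furan, C5 carries the methoxy group and C1 is the other carbon next to the ring oxygen. C5-C7 drops to a single bond, C4-C1 drops to a single bond, and C7-C4 rises to a double bond. In the aldehyde partner, C3 bears the formyl group, C2 is the methylene end, and C3-C2 drops to a single bond. The product `CO[C@@:5]12[CH:7]=[CH:4][C@@H:1]([CH2:2][C@H:3]1C=O)O2` keeps the ring oxygen as a bridge from C5 to C1.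

What does the saddle point look like? The reacting atoms form a ring of six atoms there; its shape is endo, with the aldehyde partner s-cis. The saddle point and the minima on both sides were optimised at B3LYP-D3(BJ)/def2-SVP in the gas phase. Every other level named below is a single point on those structures.

How is an energy to be read in what comes next? Throughout, energies are given in electronic energy at B3LYP-D3(BJ)/def2-SVP in the gas phase, unless something else is named, and a barrier is counted from the separated molecules.

How high is the barrier, and how does that answer depend on the level that is asked? The shifts come before the barriers themselves, starting with the level that shares part of its name with the geometry's own.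

What does that change of level do? In the calculation, going from B3LYP-D3(BJ)/def2-SVP to B3LYP/6-31G(d)//B3LYP-D3(BJ)/def2-SVP, in electronic energy in the gas phase, raises the barrier, counted from the separated molecules, by 7.4 kcal/mol.

What does the remaining level do? For this saddle point, going from B3LYP-D3(BJ)/def2-SVP to PBE0-D3(BJ)/def2-SVP//B3LYP-D3(BJ)/def2-SVP, in electronic energy in the gas phase, lowers the barrier, counted from the separated molecules, by 2.4 kcal/mol.

Which barriers stand behind these two shifts? The geometry's own level yields a barrier of 7.3 kcal/mol in electronic energy above the separated molecules at B3LYP-D3(BJ)/def2-SVP in the gas phase.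

The second level in the order taken above has a barrier of 14.7 kcal/mol in electronic energy above the separated molecules at B3LYP/6-31G(d)//B3LYP-D3(BJ)/def2-SVP in the gas phase.

For the third, the single points give a barrier of 4.9 kcal/mol in electronic energy above the separated molecules at PBE0-D3(BJ)/def2-SVP//B3LYP-D3(BJ)/def2-SVP in the gas phase.

What does the step return once both new bonds are closed? The optimised minima yield a reaction energy in electronic energy between the separate, relaxed molecules of the two sides at B3LYP-D3(BJ)/def2-SVP in the gas phase that comes to -12.1 kcal/mol. The next level comes with a reaction energy in electronic energy between the separate, relaxed molecules of the two sides at B3LYP/6-31G(d)//B3LYP-D3(BJ)/def2-SVP in the gas phase that comes to -5.9 kcal/mol. The remaining one has a reaction energy in electronic energy between the separate, relaxed molecules of the two sides at PBE0-D3(BJ)/def2-SVP//B3LYP-D3(BJ)/def2-SVP in the gas phase that comes to -21.0 kcal/mol.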